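`N#C[C:1]1([N+:9](=[O:5])[O-:3])CCC[CH2:2]1`

Two groups sit on C1 of the reactant, a cyano group and a nitro group, and the neighbouring ring atom C2 is a methylene carbon bearing H2: `N#C[C:1]1([N+:9](=[O:5])[O-:3])CCC[CH2:2]1>>N#C[C:1]1=[CH:2]CCC1.[N:9](=[O:5])[OH:3]`. As drawn, from left to right, this step is a five-centre loss of nitrous acid from a nitroalkane.

What is the reactant built from? It is a cyclopentane with five carbon atoms in its ring, and C1 carries no hydrogen. The nitro group is joined to C1 through N9, which bears a formal positive charge. O5 is doubly bonded to N9, while O3 is singly bonded to it and bears the formal negative charge.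

Which drawn bonds change? H2-C2 breaks, C1-N9 breaks and H2-O3 forms. H2 passes from the ring carbon C2 to the oxygen O3, and N9 parts from C1.

What is new in the products? C2-C1 rises to a double bond, giving the cyclopentene `N#C[C:1]1=[CH:2]CCC1`, with the cyano group on C1 and one hydrogen on C2. The other product is nitrous acid, `[O:5]=[N:9][OH:3]`, with the former H2 on O3.

On geometries from B3LYP-D3(BJ)/def2-SVP throughout: electronic energies in the gas phase, with barriers from the reactant at its lowest located minimum.

From B3LYP/def2-SVP to B3LYP-D3(BJ)/def2-SVP this step's barrier goes from 37.2 kcal/mol to 37.6 kcal/mol: by +0.4 kcal/mol. Over 94 steps of the class, computed alike, that change has a median of +0.4 kcal/mol; its middle eight tenths run from -0.3 kcal/mol to +1.1 kcal/mol: this step lies inside that span. In the median the class hardly moves, by +0.4 kcal/mol: what matters is the allowance; for a next step of this class computed alike, add the class's median to its barrier at B3LYP/def2-SVP and allow 0.7 kcal/mol either way for the barrier at B3LYP-D3(BJ)/def2-SVP: for eight of ten or more of the counted steps the allowance was enough. If nothing is added, this step's barrier at B3LYP/def2-SVP is 0.4 kcal/mol off the one at B3LYP-D3(BJ)/def2-SVP; once the median is added the distance is 0.0 kcal/mol (the sum: 37.6 kcal/mol): within the allowance. This step is not among the 94 steps counted.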